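`C=C[N:2]=[N+:3]=[N-:4].C[C:6]#[C:9]c1ccco1`

As drawn, the azide carries a vinyl group on N2, the nitrogen at its substituted end, and the alkyne carries a methyl group on C6 and a furan ring on C9: `C=C[N:2]=[N+:3]=[N-:4].C[C:6]#[C:9]c1ccco1>>C=C[n:2]1[n:3][n:4][c:6](C)[c:9]1-c1ccco1`. Two bonds form, N2-C9 and N4-C6. The product has a five-membered ring with three nitrogen atoms in a row, N2, N3 and N4. The vinyl group and the furan ring stand on the neighbouring ring atoms N2 and C9, and the methyl group stands on C6, next to N4. C9-C6, drawn as a triple bond in the alkyne, is a member of that ring. The step drawn here, read from left to right, is a 1,3-dipolar cycloaddition of an azide to an alkyne.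

Two questions are open for this one saddle point. How high does it lie above the two molecules, and how far does that number differ from level to level? Here the level is B3LYP-D3(BJ)/def2-SVP in the gas phase, energies are told in electronic energy and a barrier is measured from the separated molecules, save where something else is named. The saddle point and the minima on both sides were optimised at that same level, and each other level discussed here is a single point on those structures. For the step as optimised, the calculation finds a barrier that comes to 14.4 kcal/mol above the separated molecules, in electronic energy at B3LYP-D3(BJ)/def2-SVP in the gas phase. From the two molecules to the product, the optimised structures yield a reaction energy that comes to -69.9 kcal/mol between the separate, relaxed molecules of the two sides, in electronic energy at B3LYP-D3(BJ)/def2-SVP in the gas phase. What does the dispersion term do to that barrier? At B3LYP-D3(BJ)/def2-SVP, in electronic energy, the D3(BJ) dispersion term lowers the barrier, counted from the separated molecules, by 6.4 kcal/mol.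

The series of single points opens with a barrier that comes to 20.8 kcal/mol above the separated molecules, in electronic energy at B3LYP/def2-SVP//B3LYP-D3(BJ)/def2-SVP in the gas phase. Beside it stands a reaction energy that comes to -62.4 kcal/mol between the separate, relaxed molecules of the two sides, in electronic energy at B3LYP/def2-SVP//B3LYP-D3(BJ)/def2-SVP in the gas phase.

Two pairs of single points come next, each pair with one functional and two basis sets. These calculations set levels side by side; they name none of them as right. What does M06-2X/6-31G(d) make of this saddle point? It gives a barrier that comes to 19.2 kcal/mol above the separated molecules, in electronic energy at M06-2X/6-31G(d)//B3LYP-D3(BJ)/def2-SVP in the gas phase. For the step as a whole there is a reaction energy that comes to -74.8 kcal/mol between the separate, relaxed molecules of the two sides, in electronic energy at M06-2X/6-31G(d)//B3LYP-D3(BJ)/def2-SVP in the gas phase. As for the distance from the level of the geometry, with B3LYP-D3(BJ)/def2-SVP as the reference, M06-2X/6-31G(d)//B3LYP-D3(BJ)/def2-SVP gives a barrier, counted from the separated molecules, that is 4.8 kcal/mol higher, in electronic energy in the gas phase.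

And M06-2X/6-311+G(d,p)? Here the saddle point comes out with a barrier that comes to 21.2 kcal/mol above the separated molecules, in electronic energy at M06-2X/6-311+G(d,p)//B3LYP-D3(BJ)/def2-SVP in the gas phase. The step as a whole has a reaction energy that comes to -69.2 kcal/mol between the separate, relaxed molecules of the two sides, in electronic energy at M06-2X/6-311+G(d,p)//B3LYP-D3(BJ)/def2-SVP in the gas phase. Set against the same reference, with B3LYP-D3(BJ)/def2-SVP as the reference, M06-2X/6-311+G(d,p)//B3LYP-D3(BJ)/def2-SVP gives a barrier, counted from the separated molecules, that is 6.8 kcal/mol higher, in electronic energy in the gas phase.

And the last pair? The calculation now arrives at a barrier that comes to 21.0 kcal/mol above the separated molecules, in electronic energy at ωB97X-D/6-311+G(d,p)//B3LYP-D3(BJ)/def2-SVP in the gas phase. For the two sides of the reaction it has a reaction energy that comes to -70.6 kcal/mol between the separate, relaxed molecules of the two sides, in electronic energy at ωB97X-D/6-311+G(d,p)//B3LYP-D3(BJ)/def2-SVP in the gas phase. The distance from the reference is plain as well: with B3LYP-D3(BJ)/def2-SVP as the reference, ωB97X-D/6-311+G(d,p)//B3LYP-D3(BJ)/def2-SVP gives a barrier, counted from the separated molecules, that is 6.6 kcal/mol higher, in electronic energy in the gas phase.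

And the final single point? This one yields a barrier that comes to 23.4 kcal/mol above the separated molecules, in electronic energy at ωB97X-D/def2-TZVP//B3LYP-D3(BJ)/def2-SVP in the gas phase. The two sides of the reaction stand at a reaction energy that comes to -68.3 kcal/mol between the separate, relaxed molecules of the two sides, in electronic energy at ωB97X-D/def2-TZVP//B3LYP-D3(BJ)/def2-SVP in the gas phase. The series closes on its shift: with B3LYP-D3(BJ)/def2-SVP as the reference, ωB97X-D/def2-TZVP//B3LYP-D3(BJ)/def2-SVP gives a barrier, counted from the separated molecules, that is 9.0 kcal/mol higher, in electronic energy in the gas phase.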